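`CC(=O)[C:1]([CH:8]=[CH2:7])=[CH2:2].CC/[CH:6]=[N:3]/C`

An acetyl group sits on C1 of the diene, next to C2 and C8, and the imine partner carries an ethyl group on C6 and a methyl group on N3. The step as drawn is `CC(=O)[C:1]([CH:8]=[CH2:7])=[CH2:2].CC/[CH:6]=[N:3]/C>>CC[C@@H:6]1[CH2:2][C:1](C(C)=O)=[CH:8][CH2:7][N:3]1C`. As drawn, from left to right, this step is a hetero-Diels-Alder reaction of a diene with a heterodienophile.

Two bonds form, C2-C6 and C7-N3. C1-C8 rises to a double bond. C2-C1 drops to a single bond, C8-C7 drops to a single bond, and C6-N3 drops to a single bond. The drawn product has a ring of six atoms, N3 among them.

The forecaster reasoned that the electronics of this pair would be mismatched. It thought that the acetyl group would lower the occupied frontier orbital of the diene, and it judged the imine neither strongly electron-poor nor strongly electron-rich. The forecaster argued that an imine would be a poorer dienophile than a comparable alkene. The forecaster expected these features to weigh on the barrier. On the energy of the whole step, the forecaster reasoned that the two new sigma bonds would favour the product. It expected a loss of conjugation between diene and carbonyl to temper that gain, along with a weaker carbon-nitrogen sigma bond, but it was mistaken about the carbonyl, which stays conjugated in the drawn product, now with the C1-C8 double bond.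

Numbers need a convention: unless the sentence names something else, read every energy as electronic energy at ωB97M-V/def2-TZVP on geometries from B3LYP-D3(BJ)/def2-SVP in the gas phase and every barrier as measured from the separated molecules. The transition state computed for this step is the endo one. The calculation finds a barrier of 22.6 kcal/mol at ωB97M-V/def2-TZVP//B3LYP-D3(BJ)/def2-SVP in the gas phase, in electronic energy, above the separated molecules. On the height of the saddle point, the blind forecast of 30.0 kcal/mol for the barrier in electronic energy above the separated molecules at ωB97M-V/def2-TZVP//B3LYP-D3(BJ)/def2-SVP in the gas phase was 7.4 kcal/mol too high.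

One set of structures, the saddle point and the minima on both sides as optimised at B3LYP-D3(BJ)/def2-SVP, gives a barrier in electronic energy above the separated molecules in the gas phase of 16.8 kcal/mol at B3LYP-D3(BJ)/def2-SVP, 27.3 kcal/mol at B3LYP/6-31G(d), 20.1 kcal/mol at B3LYP-D3(BJ)/def2-TZVP, 20.1 kcal/mol at M06-2X/6-311+G(d,p) and 22.6 kcal/mol at ωB97M-V/def2-TZVP. Taking the level of the geometries as the reference, from B3LYP-D3(BJ)/def2-SVP to B3LYP/6-31G(d)//B3LYP-D3(BJ)/def2-SVP the barrier, counted from the separated molecules, rises by 10.5 kcal/mol; both barriers are in electronic energy in the gas phase. Keeping the functional and changing the basis set, from B3LYP-D3(BJ)/def2-SVP to B3LYP-D3(BJ)/def2-TZVP//B3LYP-D3(BJ)/def2-SVP the barrier, counted from the separated molecules, rises by 3.3 kcal/mol; both barriers are in electronic energy in the gas phase. The third comparison changes functional and basis set: from B3LYP-D3(BJ)/def2-SVP to M06-2X/6-311+G(d,p)//B3LYP-D3(BJ)/def2-SVP the barrier, counted from the separated molecules, rises by 3.3 kcal/mol; both barriers are in electronic energy in the gas phase.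

The path ends at a -33.3 kcal/mol reaction energy at ωB97M-V/def2-TZVP//B3LYP-D3(BJ)/def2-SVP in the gas phase, in electronic energy, between the minima at the two ends of the path. The calculation also has a -32.4 kcal/mol reaction energy at B3LYP-D3(BJ)/def2-SVP in the gas phase, in electronic energy, between the minima at the two ends of the path. The step further shows a -37.5 kcal/mol reaction energy at ωB97M-V/def2-TZVP//B3LYP-D3(BJ)/def2-SVP in the gas phase, in electronic energy, between the separate, relaxed molecules of the two sides. The blind forecast of -37.0 kcal/mol for the reaction energy in electronic energy between the separate, relaxed molecules of the two sides at ωB97M-V/def2-TZVP//B3LYP-D3(BJ)/def2-SVP in the gas phase was 0.5 kcal/mol too high, which counts as a hit.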